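The drawn reaction is `O(C)c1cccc(/[CH:1]=[CH:9]/C(NCc2ccc(O)c(c2)OC)=O)c1OC.[CH:3]1=[CH:4][CH:8]=[CH:7]C1>>[CH:8]1=[CH:4][C@H:3]2[C@H:9]([C@H:1](c3cccc(c3OC)OC)[C@@H:7]1C2)C(=O)NCc1cc(c(O)cc1)OC`. On the left stand two molecules. In the substrate the alkene carbons are C9 and C1: C9 carries the amide carbonyl, and C1 carries an aromatic ring with two methoxy groups. The amide nitrogen carries a benzyl group whose ring has a hydroxyl and a methoxy group, and neither of those groups takes part in the drawn change. In the cyclopentadiene the two double bonds are C7-C8 and C4-C3, joined by the single bond C8-C4, and a methylene group closes the ring between C7 and C3.

On the right, C1 is bonded to C7 and C9 is bonded to C3. The methylene group now bridges C7 and C3. In the product C9-C1 becomes a single bond, as do C7-C8 and C4-C3, and C8-C4 rises to a double bond.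

As drawn, the step is a Diels-Alder reaction.

The forecaster was given the structures, the bonds that change, the method and what was asked, but no number. The forecaster reasoned that a diene locked in its reactive shape should react readily. It reasoned that the amide would be a weaker acceptor than an ester or ketone because its nitrogen would donate into the carbonyl. The forecaster expected the aryl ring on C1 to cost conjugation with the alkene and to make the alkene less electrophilic. It also expected the ring and its ortho methoxy group to get in the way of the diene. The forecaster reasoned that these costs would raise the barrier. It expected contact between the diene and the large substrate to offset a good part of that penalty.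

For the two new bonds, the forecaster reasoned that C9 should bond first, and that the bulk of the aryl group on C1 would favour this. It thought the aryl ring would stabilise developing radical or charge character at C1 better than the weak amide could at C9. The forecaster concluded that C9-C3 would be the shorter bond at the saddle point and that C1-C7 would be the longer one.

Both geometries and energies were computed with a neural network potential, OrbMol v2. The potential was trained to match ωB97M-V/def2-TZVPD. A small network taught on related steps at the potential's target DFT level corrected both geometries and energies. The measure is gas-phase electronic energy, from the isolated molecules.

Overall, this step has an energy change of -25.3 kcal/mol, between the separate, relaxed molecules of the two sides. To get over the saddle point, the reactants face a barrier of 12.3 kcal/mol. The blind guess of 15.0 kcal/mol for the barrier lay 2.7 kcal/mol too high. The path began from a single starting conformer.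

Now for the structure at the saddle point, where GFN2-xTB supplied both the charges and the Wiberg bond orders. The substrate's alkene shows a bond order of 1.42 for C9-C1 in the transition state. The diene carbons show a bond order of 1.44 for C7-C8, a bond order of 1.41 for C8-C4 and a bond order of 1.46 for C4-C3. The two new bonds carry a bond order of 0.35 for C1-C7 and a bond order of 0.31 for C9-C3.

For scale, the new bonds in the product come out as a C1-C7 distance of 1.57 Å at the product end of the path and a C9-C3 distance of 1.57 Å at the path's product end.

At the saddle point, the computed structure shows C1-C7 at 2.14 Å at the saddle point. The guess of 2.32 Å for C1-C7 came out 0.18 Å too long. The other new bond shows a C9-C3 distance of 2.23 Å in the transition state. The guess of 2.15 Å for C9-C3 lay 0.08 Å too short. The carbonyl group on the alkene lies under the diene (endo), and the other approach is not told here.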